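What could the forecaster see, and what could it not? It had the structures and the list of bonds that change, but no number of the calculation. The step as drawn is `C[Si](C)(C)[C:2]1=[CH:5][CH2:9][S:7][CH:1]=[CH:4]1>>C[Si](C)(C)/[C:2]([CH:5]=[CH2:9])=[CH:4]/[CH:1]=[S:7]`. The step drawn here, read from left to right, is a six-electron ring opening of a 2H-thiopyran, in which the bond from sulfur to the saturated ring carbon breaks, to an open-chain thiocarbonyl compound with a cis middle double bond.

The reactant is a six-membered ring carrying a trimethylsilyl group. That group stands on C2, and S7 is bonded to C1 and to the saturated carbon C9. The structures themselves settle the bookkeeping: S7-C9 breaks, S7-C1, C9-C5 and C2-C4 rise to double bonds, while C5-C2 and C4-C1 drop to single bonds. They leave three things open. How high is the barrier? How long is the breaking bond at the transition state? And does that transition state stand nearer the reactant or nearer the product?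

The forecaster reasoned that a carbon-sulfur single bond would be long and weak. It also thought that the large, soft sulfur would tolerate a stretched bond, and that both features would help the opening along. Against this, it argued that the thiocarbonyl end of the product would be poorly stabilised, and that ring conjugation would be lost, with the open chain making up only part of it. The forecaster concluded that the opening would be uphill in energy, and that this would put the transition state late. A late transition state should have the breaking bond already extended and the new double bonds largely formed. The forecaster reasoned its way from there to one figure for the barrier and one for the S7-C9 separation.

What must be established before any of this can be tested? There has to be a saddle point to examine. The path has a single stage, and the transition state on it has a single imaginary frequency of 239i cm-1.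

How far apart are the two atoms there? The path begins with an S7-C9 distance of 1.83 Å at the reactant end of the path and reaches an S7-C9 distance of 2.61 Å at the transition state. The forecast of 2.35 Å for S7-C9 proved 0.26 Å too short.

A distance alone says nothing about the other bonds of the ring, so the bond orders have to be consulted. The charges are IAO charges and the bond orders are of Wiberg's kind, in the IAO basis, at B3LYP-D3(BJ)/def2-SVP. The calculation has S7-C9 with a bond order of 0.30 at the transition state, and S7-C9 has made 75% of its change in bond order. Around the ring stand S7-C1 with a bond order of 1.60, C9-C5 with a bond order of 1.59 and C2-C4 with a bond order of 1.46. The two bonds drawn double in the reactant show C5-C2 with a bond order of 1.30 and C4-C1 with a bond order of 1.33. As to where the saddle point lies along the path, the blind forecast that the transition state would be late holds: the transition state is late.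

What happens to the charge on the two atoms that part? The reactant end of the path carries S7 with a charge of 0.18 e at the reactant end of the path and C9 with a charge of -0.32 e. The transition state carries S7 with a charge of -0.03 e at the transition state and C9 with a charge of -0.21 e.

That leaves the energies, the last open question. Here the level is ωB97X-D/def2-TZVP//B3LYP-D3(BJ)/def2-SVP in the gas phase, energies are told in electronic energy and a barrier is measured from the reactant at its lowest located minimum, save where something else is named. The two ends of the path are separated by a 19.6 kcal/mol reaction energy between the reactant and the product, each at its lowest located minimum, in electronic energy at ωB97X-D/def2-TZVP//B3LYP-D3(BJ)/def2-SVP in the gas phase. For the climb itself, the calculation gives a 32.2 kcal/mol barrier above the reactant at its lowest located minimum, in electronic energy at ωB97X-D/def2-TZVP//B3LYP-D3(BJ)/def2-SVP in the gas phase. The blind forecast of 28.0 kcal/mol for the barrier in electronic energy above the reactant at its lowest located minimum at ωB97X-D/def2-TZVP//B3LYP-D3(BJ)/def2-SVP in the gas phase proved 4.2 kcal/mol too low.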